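The frontier orbitals of the two molecules in `C[Si](C)(C)C[C:2]#[CH:3].C[BH:4]C>>C[Si](C)(C)C/[CH:2]=[CH:3]/[B:4](C)C` are the place to start this case. Here partner A is `[CH:3]#[C:2]C[Si](C)(C)C`, which bears C2 and C3, and partner B is `C[BH:4]C`, which bears B4 and H4. For partner A, the calculation places the HOMO of partner A at -6.8 eV at B3LYP-D3(BJ)/def2-SVP and the LUMO of partner A at 1.1 eV at B3LYP-D3(BJ)/def2-SVP. Partner B has the HOMO of partner B at -8.3 eV at B3LYP-D3(BJ)/def2-SVP and the LUMO of partner B at -0.7 eV at B3LYP-D3(BJ)/def2-SVP. Two pairings of a filled with an empty orbital are open between the molecules. Which one spans the narrower gap? The gap from the HOMO of partner B to the LUMO of partner A at B3LYP-D3(BJ)/def2-SVP, 9.4 eV, is larger than the gap from the HOMO of partner A to the LUMO of partner B at B3LYP-D3(BJ)/def2-SVP, 6.1 eV.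

As drawn, from left to right, this step is a hydroboration of an alkyne by a free monomeric borane, boron and hydrogen adding to one side over four centres.

Now the structures. In partner A, C2 and C3 share a triple bond; C3 carries a hydrogen and stands at the end of the chain, and C2 carries a methylene group, which in turn carries the trimethylsilyl group. In partner B, B4 carries two methyl groups and H4. Two new bonds are drawn: C3-B4 forms and C2-H4 forms, while B4-H4 breaks, and the triple bond of partner A is drawn as a double bond in the product. Several questions stand open. Do these changes take place in a single passage over one saddle point, or through an intermediate? Does boron reach C3 ahead of the moment hydrogen reaches C2? Which partner gives up electrons on the way, and what does each pay to be bent into shape?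

The optimised saddle point has 1.74 Å for C3-B4 and 1.83 Å for C2-H4 and 1.25 Å for B4-H4 at the transition state and a single imaginary frequency of 357i cm-1. Against these stand B4-H4 measuring 1.21 Å at the reactant end of the path, C3-B4 measuring 1.55 Å at the product end of the path and C2-H4 measuring 1.10 Å. How far has each bond travelled? In what comes next, bond orders are Wiberg bond orders in the IAO basis and charges are IAO charges, at B3LYP-D3(BJ)/def2-SVP. C3-B4 has covered 51% of the way to its product bond order at the transition state, C2-H4 has covered 14% of the way to its product bond order, and B4-H4 has covered 21% of the way to its product bond order. On average the three forming and breaking bonds stand at 29% of their change in bond order, and the saddle point is early. Does the path pause on the way, and how do the two new bonds relate along it? The path runs in one stage, and along the path C2-H4 lags behind C3-B4. Which motion carries the system across the saddle point? Of the stretching of the three forming and breaking bonds in the imaginary mode, C2-H4 makes up 89%.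

Which partner gives up electrons? Partner A has given up 0.26 e of charge at the transition state, and partner B has taken up 0.26 e of charge at the transition state.

Energies come next, and the level is ωB97M-V/def2-TZVP//B3LYP-D3(BJ)/def2-SVP in the gas phase, the energies are given in electronic energy and a barrier is counted from the separated molecules, unless something else is named. What does bending each partner cost? The electronic distortion energy of partner B at B3LYP-D3(BJ)/def2-SVP in the gas phase, 21.5 kcal/mol, is larger than that of partner A, 8.8 kcal/mol. Set against that cost is an electronic interaction energy of -31.2 kcal/mol between the two distorted partners at the transition state at B3LYP-D3(BJ)/def2-SVP in the gas phase. How high is the barrier, then? The calculation gives a barrier that comes to 1.1 kcal/mol above the separated molecules, in electronic energy at ωB97M-V/def2-TZVP//B3LYP-D3(BJ)/def2-SVP in the gas phase. The same saddle point carries a barrier that comes to 6.1 kcal/mol above the complex of the two partners, in electronic energy at ωB97M-V/def2-TZVP//B3LYP-D3(BJ)/def2-SVP in the gas phase. Where does the step end? The path closes at `CB(C)/C=C/C[Si](C)(C)C`, with a reaction energy of -50.0 kcal/mol between the separate, relaxed molecules of the two sides, in electronic energy at ωB97M-V/def2-TZVP//B3LYP-D3(BJ)/def2-SVP in the gas phase.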